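`Clc1cccc([C:2]([CH:4]=[C:9]=[O:6])=[O:7])c1.FC(F)(F)[CH:5]=[O:8]`

Which bonds change when this ketene meets this aldehyde, and how does the reaction run along its path?

Let us take it slowly and start with what the drawing shows. In the first molecule, C9 is the ketene carbon. It carries O6 and is joined to C4. C4 bears a hydrogen and is joined to C2, and C2 carries the carbonyl oxygen O7 and a chlorophenyl ring. In the second molecule, C5 carries a hydrogen and the trifluoromethyl group, and O8 is its carbonyl oxygen.

Here is the reaction as drawn: `Clc1cccc([C:2]([CH:4]=[C:9]=[O:6])=[O:7])c1.FC(F)(F)[CH:5]=[O:8]>>FC(F)(F)[C@H:5]1[O:7][C:2](c2cccc(Cl)c2)=[CH:4][C:9](=[O:6])[O:8]1`.

As drawn, from left to right, this step is a [4+2] cycloaddition of an alpha-oxoketene with a carbonyl compound to a 1,3-dioxin-4-one.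

Two bonds form, O7-C5 and C9-O8. The ring drawn in the product has six members, two of them oxygens. C2-C4 rises to a double bond. O7-C2 drops to a single bond, C4-C9 drops to a single bond, and C5-O8 drops to a single bond.

Here is what one would expect from these structures. The forecaster reasoned that C9 would be the most electrophilic site of the ketene, and that O8 would be the natural nucleophile. It expected O8 to draw toward C9 first. The forecaster thought the trifluoromethyl group would make C5 exceptionally electrophilic, so closure of O7 onto C5 should then be rapid. The forecaster concluded that C9-O8 would change before O7-C5, and that the path would run in two stages. It expected the transition state to sit at a central position. The forecaster reasoned that both partners would be highly reactive, and it expected that to keep the barrier down.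

Now for the calculation, where barriers are counted from the complex of the two partners; unless something else is named they are given in electronic energy, in the gas phase, at B3LYP-D3(BJ)/def2-SVP. Along the way, the bond orders are of Wiberg's kind, in the IAO basis.

Watch O7-C5 and C9-O8: at 24% of the stretch of the path in which the bonds change the electronic energy at B3LYP-D3(BJ)/def2-SVP in the gas phase is 3.3 kcal/mol above the complex of the two partners, with O7-C5 at 2.12 Å (bond order 0.18), C9-O8 at 2.34 Å (0.08).

Where does the transition state lie? The transition state comes at 42% of the stretch of the path in which the bonds change. As for its location, the blind forecast that the transition state would be central does not hold: judged by how far the bond changes have come, the transition state is early.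

The calculation gives a barrier in electronic energy above the complex of the two partners at B3LYP-D3(BJ)/def2-SVP in the gas phase that comes to 4.0 kcal/mol, and next to it stands a barrier in electronic energy above the complex of the two partners at ωB97M-V/def2-TZVP//B3LYP-D3(BJ)/def2-SVP in the gas phase that comes to 7.2 kcal/mol. Turning to the height, the blind forecast of 13.0 kcal/mol for the barrier in electronic energy above the complex of the two partners at B3LYP-D3(BJ)/def2-SVP in the gas phase came out 9.0 kcal/mol too high.

At what point is each new bond half changed? O7-C5 is half changed at 63% of the stretch of the path in which the bonds change, and C9-O8 is half changed at 69% of that stretch. Concerning the sequence, the blind forecast that C9-O8 would change before O7-C5 along the path has the numbers leaning against it: they put O7-C5 ahead, though not by enough on every measure for a firm call. The forecast that the path would run in two stages does not hold: the path has a single stage.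

Look again at O7-C5 and C9-O8: at 97% of the stretch of the path in which the bonds change the electronic energy at B3LYP-D3(BJ)/def2-SVP in the gas phase is 20.3 kcal/mol below the complex of the two partners, with O7-C5 at 1.46 Å (bond order 0.89), C9-O8 at 1.45 Å (0.88).

At 97% of that stretch the path is not yet at its end: the energy there lies 6.6 kcal/mol above the minimum at the product end of the path. The whole path carries a -26.9 kcal/mol reaction energy in electronic energy between the minima at the two ends of the path at B3LYP-D3(BJ)/def2-SVP in the gas phase.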